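What happens when this amine borane meets this ketone, and how high is the barrier of the step?

What sits at the reacting atoms can be read straight off the drawing: `[BH3-:7][NH3+:1].C[C:5](Cc1ccco1)=[O:8]>>[BH2:7][NH2:1].C[C@@H:5](Cc1ccco1)[OH:8]`. The step drawn here, read from left to right, is a transfer of two hydrogens from an amine borane to a carbonyl group.

In the amine borane `[BH3-:7][NH3+:1]`, boron B7 and nitrogen N1 are bonded to each other, and each carries three hydrogens. B7 bears the formal negative charge and N1 the formal positive one. Two of the six hydrogens are named here after the atoms they start on: H7 on B7 and H1 on N1. The other molecule, `C[C:5](=[O:8])Cc1ccco1`, is a ketone. Its carbonyl carbon C5 bears a methyl group and a methylene group, and it is doubly bonded to the carbonyl oxygen O8. The methylene group links C5 to a furan ring, at the ring carbon next to the ring oxygen. That ring has five atoms, one of them oxygen. It takes no part in the bonds that change.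

Now take the two named hydrogens one at a time. H7 passes from boron to carbon: B7-H7 breaks and the new bond H7-C5 forms. H1 passes from nitrogen to oxygen: H1-N1 breaks and the new bond H1-O8 forms. In the same step C5-O8 drops to a single bond.

In the alcohol `C[C@H:5]([OH:8])Cc1ccco1`, C5 now bears the former H7 and a hydroxyl group beside its methyl and methylene groups, and it is a stereocentre, drawn as one configuration. In `[BH2:7][NH2:1]`, B7 and N1 each bear two hydrogens, and the formal charges are gone.

Geometries from B3LYP-D3(BJ)/def2-SVP; on them electronic energies in the gas phase, barriers from the complex of the two partners. At B3LYP-D3(BJ)/def2-SVP the saddle point lies 1.9 kcal/mol below the separated molecules and above the complex to which they first bind, 14.0 kcal/mol below them: the barriers here count from that complex. Keep basis-set superposition in mind: with a double-zeta basis, partners that sit close use each other's basis functions, so the complex and the saddle point both come out a few kcal/mol too low relative to the separated molecules. From B3LYP-D3(BJ)/def2-SVP to B3LYP-D3(BJ)/def2-TZVP this step's barrier goes from 12.1 kcal/mol to 13.7 kcal/mol: by +1.6 kcal/mol. That move has a median of +1.4 kcal/mol in its class (155 steps computed alike) and runs from +0.7 kcal/mol to +1.9 kcal/mol in eight of ten: this step lies inside that span. A next step of this class computed alike: its barrier at B3LYP-D3(BJ)/def2-SVP plus the class's median, give or take 0.7 kcal/mol, is what to expect at B3LYP-D3(BJ)/def2-TZVP: it held in eight of ten or more of these steps. For this step the sum is 13.5 kcal/mol and the barrier at B3LYP-D3(BJ)/def2-TZVP 13.7 kcal/mol: 0.2 kcal/mol apart, within the allowance; taken as it is, the barrier at B3LYP-D3(BJ)/def2-SVP misses that at B3LYP-D3(BJ)/def2-TZVP by 1.6 kcal/mol; this step is itself among the 155 steps counted.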